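The methoxy member: `CO[C:3]1=[CH:2][CH:7]=[CH:8][C@@H:1]1[SiH3:4]>>CO[C:3]1([SiH3:4])[CH:2]=[CH:7][CH:8]=[CH:1]1`. The 3-chlorophenyl member: `Clc1cccc([C:3]2=[CH:2][CH:7]=[CH:8][C@H:1]2[SiH3:4])c1>>Clc1cccc([C:3]2([SiH3:4])[CH:1]=[CH:8][CH:7]=[CH:2]2)c1`. One class holds both reactions shown: taken from left to right as drawn, either one is a [1,5]-sigmatropic shift of a silyl group around a cyclopentadiene ring.

The methoxy member and the 3-chlorophenyl member share their core: a five-membered carbon ring with one silyl group, on both sides of the arrow. Same labels for both, so one description does. On the left-hand side, Si4 stands on C1, which also carries a hydrogen, and the ring double bonds are C3-C2 and C7-C8. On the right-hand side, Si4 stands on C3, and the ring double bonds are C1-C8 and C2-C7. In terms of bonds: Si4-C3 is the new bond, and Si4-C1 is lost. C1-C8 and C2-C7 rise to double bonds; C3-C2 and C7-C8 drop to single bonds.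

Now the one group that changes. The methoxy member has a methoxy group on C3, attached through its oxygen. The 3-chlorophenyl member has a 3-chlorophenyl group on C3, attached through a carbon of its benzene ring. On the left-hand side, this group stands on a doubly bonded ring carbon next to C1, the carbon bearing Si4. On the right-hand side, it stands on the same atom, C3, and shares that carbon with Si4. Either way, the group is directly on an atom whose bonds change.

Two reaction energies within 1.0 kcal/mol of each other are too close to call; otherwise the more negative one is named as the lower; the level B3LYP-D3(BJ)/def2-SVP and electronic energy are common to the four reaction energies; for both members the reaction energy is taken between the reactant and the product, each at its lowest located minimum, right-hand side less left-hand side; structures are not part of the comparison: reactants and products are the gas-phase ones in both media. For the reaction energy in the gas phase the calculation returns 14.8 kcal/mol for the methoxy member and 7.6 kcal/mol for the 3-chlorophenyl member; the difference comes to 7.2 kcal/mol, and the lower value belongs to the 3-chlorophenyl member. The methoxy member's reaction energy in a conductor-like polarizable continuum model of toluene amounts to 14.8 kcal/mol, the 3-chlorophenyl member's to 7.7 kcal/mol, so that the 3-chlorophenyl member lies 7.1 kcal/mol lower. The 3-chlorophenyl member's reaction energy less the methoxy member's equals the energy of an exchange on paper, in which the 3-chlorophenyl member's reaction runs forwards and the methoxy member's backwards. Putting the conductor-like model of toluene in place of the gas phase shifts the methoxy member's reaction energy by 0.0 kcal/mol and the 3-chlorophenyl member's by +0.1 kcal/mol: the difference goes from -7.2 kcal/mol to -7.1 kcal/mol, a change of 0.1 kcal/mol. The count for this class covers 127 pairs built from 106 reactions: the median shift of a reaction energy is 0.1 kcal/mol in size, the median change of a difference 0.2 kcal/mol; eight in ten differences change by 0.3 kcal/mol or less; for the 108 pairs that can be ranked in the gas phase, the ranking in the conductor-like model of toluene is the same in 105, reversed in none and too close to call in 3; this pair was itself counted. If the pair is a new one of this class, the difference in the gas phase is kept as the estimate in the conductor-like model of toluene, with 0.3 kcal/mol either way covering eight cases out of ten; the ranking is kept in 105 of 108 ranked pairs; for a single reaction energy the median shift, 0.1 kcal/mol, is not above the 0.2 kcal/mol by which a difference changes; whether the continuum model is right in itself, these counts do not say. For this pair the rule is off by 0.1 kcal/mol, a miss within the 0.3 kcal/mol that covers eight pairs in ten; the 3-chlorophenyl member stays the lower member, in the gas phase and in the conductor-like model of toluene.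

How often such an estimate holds was counted on some computed cases of the class; for further cases it may hold less often.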